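`Oc1ccc(/[C:3]([CH:11]=[CH2:2])=[CH:7]/[CH:8]=[CH:9]\[CH3:5])cc1>>Oc1ccc([C:3](=[CH:11]/[CH3:2])/[CH:7]=[CH:8]\[CH:9]=[CH2:5])cc1`

`C[Si](C)(C)O/[C:3]([CH:11]=[CH2:2])=[CH:7]/[CH:8]=[CH:9]\[CH3:5]>>C[Si](C)(C)O[C:3](=[CH:11]/[CH3:2])/[CH:7]=[CH:8]\[CH:9]=[CH2:5]`

As drawn, from left to right, either reaction is a [1,7]-sigmatropic hydrogen shift.

Both the 4-hydroxyphenyl member and the trimethylsiloxy member are built on one open chain of seven carbons, running C2, C11, C3, C7, C8, C9, C5, with double bonds at C11-C2, C7-C3 and C9-C8. C2 is a methylene end, and C5 is a methyl end that holds H5. The drawn change is the same in both reactions: H5-C2 forms and H5-C5 breaks. In the same step, C5-C9, C8-C7 and C3-C11 each rise to a double bond. C9-C8, C7-C3 and C11-C2 each drop to a single bond.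

The one group that is changed stands on C3. In the 4-hydroxyphenyl member it is a benzene ring joined to C3, with a hydroxyl group at the ring position opposite that join. In the trimethylsiloxy member it is an oxygen joined to C3 and to a silicon that carries three methyl groups. C3 is neither end of the shift: C11 stands between C3 and C2, while C7, C8 and C9 stand between C3 and C5. Each product keeps its group on C3 and is again a chain with three double bonds, with C2 as the methyl end holding H5 and C5 as the methylene end.

A barrier means, for both members, the height above the reactant at its lowest located minimum; each structure is optimised at B3LYP-D3(BJ)/def2-SVP, and the harmonic frequencies are computed on it at the same level; the level B3LYP-D3(BJ)/def2-SVP and the gas phase apply to every barrier here; two barriers that lie 1.0 kcal/mol or less apart count as too close to call; a zero-point-corrected energy holds the electronic energy and the zero-point energy of the harmonic vibrations.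

In electronic energy the calculation gives 21.8 kcal/mol for the 4-hydroxyphenyl member and 24.7 kcal/mol for the trimethylsiloxy member; the 4-hydroxyphenyl member's is the lower by 2.9 kcal/mol.

The 4-hydroxyphenyl member's barrier stands at 19.5 kcal/mol and the trimethylsiloxy member's at 22.3 kcal/mol in the zero-point-corrected energy; the gap is 2.8 kcal/mol, and the lower barrier is the 4-hydroxyphenyl member's.

Between electronic energy and the zero-point-corrected energy the two barriers move by -2.3 kcal/mol (the 4-hydroxyphenyl member) and -2.4 kcal/mol (the trimethylsiloxy member); the trimethylsiloxy member's barrier less the 4-hydroxyphenyl member's makes a gap of +2.9 kcal/mol before the change and of +2.8 kcal/mol after, a move of 0.1 kcal/mol.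

Among 164 counted pairs that 66 reactions of the class form, a gap moves by 0.1 kcal/mol in the median where a barrier moves by 2.6 kcal/mol (sizes alone), and by 0.2 kcal/mol or less in eight pairs of ten; the order that is called in electronic energy, in 102 pairs, stands in the zero-point-corrected energy in 97, is turned round in none and is too close to call in 5; the count takes in this pair too.

Turning to a further pair of the class, carry the gap over from electronic energy to the zero-point-corrected energy unchanged and allow 0.2 kcal/mol, which covers eight cases of ten; against a gap's 0.1 kcal/mol, a barrier's own median move is 2.6 kcal/mol: twice as much or more; the 0.2 kcal/mol comes from the spread of the gaps' moves and says nothing of the error of the harmonic treatment.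

The gap of this pair moves by 0.1 kcal/mol, which lies within the 0.2 kcal/mol that covers eight cases of ten; and the order stands: the lower barrier is the 4-hydroxyphenyl member's in electronic energy and in the zero-point-corrected energy.

How often such an estimate holds was counted on some computed cases of the class; for further cases it may hold less often.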